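What the forecaster could see was limited to the drawn structures, the list of bonds that change, and the level and medium of the calculation; no length, no bond order and no energy was available to it. The structures are these. Carbon monoxide, `[C-:5]#[O+:4]`, meets the hydroxamic acid `CC(=O)[C:3](=O)[NH:1]O`, and the product is a single molecule, `CC(=O)[C:3](=O)[C:5](=[O:4])[NH:1]O`. In the reactant N1 is bonded to the carbonyl carbon C3, which also bears an acetyl group, and N1 carries a hydroxyl group. In the product C5 stands between C3 and N1. Between the two pictures C5-C3 forms, N1-C5 forms and N1-C3 breaks, and at the saddle point C3, C5 and N1 make up a ring of three atoms.

The forecaster reasoned that the lone pair on C5 would attack C3 while N1 shifted from C3 onto C5. It reasoned that the neighbouring acetyl group should make C3 receptive to such an attack, and that the hydroxyl group on N1 should weaken the donation of nitrogen into the carbonyl group. The amide bond was therefore expected to be easier to loosen than in a plain amide. Against this, the forecaster judged carbon monoxide to be a poor nucleophile toward a neutral carbonyl group. It expected charge separation at the saddle point with nothing in the gas phase to stabilise it, and it expected the barrier to reflect that. For the geometry, the forecaster thought that the carbon-carbon contact would be the tighter of the two new ones, since the attack on C3 was expected to be the more developed of the two changes. With making and breaking both expected to be partly done, the forecaster concluded that the transition state would be central.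

The calculated geometry can now be set beside this reasoning. The three-membered ring at the saddle point shows C5-C3 at 1.58 Å and N1-C5 at 1.79 Å and N1-C3 at 1.62 Å at the transition state. For the electronic description, bond orders are Wiberg bond orders in the IAO basis and charges are IAO charges, at B3LYP-D3(BJ)/def2-SVP on the data set's geometries. On that footing the calculation gives a bond order of 0.78 for C5-C3 at the transition state and a bond order of 0.52 for N1-C5, alongside a bond order of 0.69 for N1-C3. Expressed as shares of the change between reactant and product, C5-C3 stands at 88% of its change in bond order, and N1-C5 stands at 41% of its change in bond order. For the breaking bond, N1-C3 stands at 46% of its change in bond order. Comparing the two new bonds, at the transition state, C5-C3 is further along than N1-C5. Across the ring as a whole, the three forming and breaking bonds have made 58% of their change in bond order on average at the transition state, and the calculation gives a synchronicity of 0.75 at the transition state. The charges at the ring atoms come out as 0.38 e on C5 at the transition state, 0.29 e on C3 and -0.15 e on N1.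

The energies need their convention stated: energies are given in electronic energy at B3LYP-D3/TZVP in the gas phase, unless something else is named, and a barrier is counted from the separate reactants, each as the data set optimised it on its own. The energies are the RGD1 data set's own, at B3LYP-D3/TZVP; the set assigned the saddle point to this reaction with a trained classifier and reports no path followed from it at a DFT level; bond orders and charges are ours, at B3LYP-D3(BJ)/def2-SVP on the data set's geometries. What is and is not established about the saddle point's assignment is contained in that statement. For the insertion the calculation gives a 55.2 kcal/mol barrier in electronic energy at B3LYP-D3/TZVP in the gas phase (above the separate reactants, each as the data set optimised it on its own). The balance between the two sides is a reaction energy of 2.4 kcal/mol in electronic energy at B3LYP-D3/TZVP in the gas phase (between the molecules of the two sides, each as the data set optimised it on its own). For the loss of carbon monoxide from the product the calculation gives a reverse barrier of 52.8 kcal/mol in electronic energy at B3LYP-D3/TZVP in the gas phase (above the product as the data set optimised it on its own).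

The verdicts can be taken item by item. On the height of the barrier, the blind forecast of 42.0 kcal/mol for the barrier in electronic energy at B3LYP-D3/TZVP in the gas phase (above the separate reactants, each as the data set optimised it on its own) came out 13.2 kcal/mol too low. On the new carbon-carbon contact, the blind forecast of 1.80 Å for C5-C3 at the transition state came out 0.22 Å too long. On the new nitrogen-carbon contact, the forecast of 2.05 Å for N1-C5 came out 0.26 Å too long. On the position of the saddle point, the blind forecast that the transition state would be central holds: the saddle point is central.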